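In `FC(F)(F)/[CH:4]=[CH:8]/[CH:5]=[CH2:1].O=C[C:6](Cl)=[CH2:7]>>O=C[C@:6]1(Cl)[C@@H:4](C(F)(F)F)[CH:8]=[CH:5][CH2:1][CH2:7]1` two bonds have to be made: C1-C7 and C4-C6. Across the arrow, C1-C5, C8-C4 and C7-C6 drop to single bonds, and C5-C8 rises to a double bond. C4 carries the trifluoromethyl group, and C6 carries chlorine and the formyl group. The new ring holds six atoms: C1, C5, C8, C4, C6 and C7. The step drawn here, read from left to right, is a Diels-Alder reaction. At the saddle point the arrangement is exo, and the formyl group is s-cis to the reacting double bond beside it.

How high is the barrier of this step, and what exactly does any one number for it stand for? Unless the sentence names something else, read every energy as electronic energy at ωB97M-V/def2-TZVP on geometries from B3LYP-D3(BJ)/def2-SVP in the gas phase and every barrier as measured from the separated molecules. Taken on those terms, the calculation finds an 18.1 kcal/mol barrier above the separated molecules, in electronic energy at ωB97M-V/def2-TZVP//B3LYP-D3(BJ)/def2-SVP in the gas phase.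

Does that number stay put when the bare electronic energy gives way to other kinds of energy? The first correction leaves a 20.0 kcal/mol barrier above the separated molecules, in electronic energy with zero-point energy at ωB97M-V/def2-TZVP//B3LYP-D3(BJ)/def2-SVP in the gas phase. Next comes a 19.3 kcal/mol barrier above the separated molecules, in enthalpy at ωB97M-V/def2-TZVP//B3LYP-D3(BJ)/def2-SVP in the gas phase. The ladder continues with a 32.7 kcal/mol barrier above the separated molecules, in free energy (harmonic, 1 atm) at ωB97M-V/def2-TZVP//B3LYP-D3(BJ)/def2-SVP in the gas phase. A different treatment of the soft vibrations gives a 33.9 kcal/mol barrier above the separated molecules, in free energy (low modes after Grimme, 1 atm) at ωB97M-V/def2-TZVP//B3LYP-D3(BJ)/def2-SVP in the gas phase. The standard state of a free energy says at what pressure or concentration each species is counted, and for a dissolved species it is a fixed concentration. With a concentration as the standard state, the calculation arrives at a 30.8 kcal/mol barrier above the separated molecules, in free energy (harmonic, 1 M) at ωB97M-V/def2-TZVP//B3LYP-D3(BJ)/def2-SVP in the gas phase. The same change of standard state for the other treatment brings a 32.0 kcal/mol barrier above the separated molecules, in free energy (low modes after Grimme, 1 M) at ωB97M-V/def2-TZVP//B3LYP-D3(BJ)/def2-SVP in the gas phase.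

What does the barrier do when the structures stay and only the level of theory changes? Keeping the structures of the saddle point and of the minima on both sides as B3LYP-D3(BJ)/def2-SVP gave them, the barrier in electronic energy above the separated molecules in the gas phase is 9.3 kcal/mol at B3LYP-D3(BJ)/def2-SVP, 14.0 kcal/mol at B3LYP-D3(BJ)/def2-TZVP, 18.2 kcal/mol at ωB97X-D/def2-TZVP and 18.1 kcal/mol at ωB97M-V/def2-TZVP. Two of these levels can also be set against the one that supplied the geometries. From B3LYP-D3(BJ)/def2-SVP to B3LYP-D3(BJ)/def2-TZVP//B3LYP-D3(BJ)/def2-SVP the barrier, counted from the separated molecules, rises by 4.7 kcal/mol; both barriers are in electronic energy in the gas phase. Likewise, from B3LYP-D3(BJ)/def2-SVP to ωB97X-D/def2-TZVP//B3LYP-D3(BJ)/def2-SVP the barrier, counted from the separated molecules, rises by 8.9 kcal/mol; both barriers are in electronic energy in the gas phase.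

Where does the step lead? The step shows a reaction energy that comes to -43.5 kcal/mol between the minima at the two ends of the path, in electronic energy at ωB97M-V/def2-TZVP//B3LYP-D3(BJ)/def2-SVP in the gas phase. The same path shows a reaction energy that comes to -40.4 kcal/mol between the minima at the two ends of the path, in electronic energy at B3LYP-D3(BJ)/def2-SVP in the gas phase.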